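Our board holds `CS/[CH:3]=[CH:2]/[CH:4]=[CH2:5].C[C:8](C=O)=[CH2:6]>>CS[C@@H:3]1[CH:2]=[CH:4][CH2:5][CH2:6][C@@:8]1(C)C=O`. We begin with the groups. C3 carries a sulfur atom with a methyl group on it, while C2 and C4 bear only hydrogen, and C5 is a methylene end. On the other partner C8 carries a methyl group and a formyl group, and C6 is a methylene end. Two bonds form, C5-C6 and C3-C8, and the product has a six-membered ring. C2-C3 drops to a single bond, C5-C4 drops to a single bond, C6-C8 drops to a single bond, and C4-C2 rises to a double bond.

The step drawn here, read from left to right, is a Diels-Alder reaction.

The forecaster reasoned that two sigma bonds replacing two pi bonds would make the step strongly downhill. It expected the fully substituted C8 next to C3 to trim that gain somewhat. For the climb, the forecaster reasoned that the sulfur group should raise the filled orbital of the four-carbon unit. It also reasoned that the aldehyde should lower the empty orbital of the other partner. The forecaster expected the methyl group on C8 to resist formation of the new center. It concluded that the barrier would come from the balance between the activating sulfur and this hindered partner.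

We fix one convention: unless something else is named, barriers are counted from the separated molecules and given in electronic energy, in the gas phase, at ωB97M-V/def2-TZVP//B3LYP-D3(BJ)/def2-SVP. This step's numbers are for its exo transition state, which lies above the endo one. Our starting figure is a barrier of 16.7 kcal/mol at ωB97M-V/def2-TZVP//B3LYP-D3(BJ)/def2-SVP in the gas phase, in electronic energy, above the separated molecules. The blind forecast of 16.0 kcal/mol for the barrier in electronic energy above the separated molecules at ωB97M-V/def2-TZVP//B3LYP-D3(BJ)/def2-SVP in the gas phase was 0.7 kcal/mol too low, which counts as a hit.

Now we walk through the kinds of energy. Zero-point energy is the vibrational energy that a molecule keeps even in its lowest vibrational state. With that term included, we write a barrier of 18.8 kcal/mol at ωB97M-V/def2-TZVP//B3LYP-D3(BJ)/def2-SVP in the gas phase, in electronic energy with zero-point energy, above the separated molecules. Next on the board comes a barrier of 17.8 kcal/mol at ωB97M-V/def2-TZVP//B3LYP-D3(BJ)/def2-SVP in the gas phase, in enthalpy, above the separated molecules. Free energy brings us to a barrier of 32.7 kcal/mol at ωB97M-V/def2-TZVP//B3LYP-D3(BJ)/def2-SVP in the gas phase, in free energy (harmonic, 1 atm), above the separated molecules. The treatment of the low modes gives a barrier of 32.9 kcal/mol at ωB97M-V/def2-TZVP//B3LYP-D3(BJ)/def2-SVP in the gas phase, in free energy (low modes after Grimme, 1 atm), above the separated molecules. The change of standard state leaves us with a barrier of 31.0 kcal/mol at ωB97M-V/def2-TZVP//B3LYP-D3(BJ)/def2-SVP in the gas phase, in free energy (low modes after Grimme, 1 M), above the separated molecules.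

So far we have counted from the separated molecules. The two partners also form a complex, and we can start the count there. From that complex we write a barrier of 18.2 kcal/mol at ωB97M-V/def2-TZVP//B3LYP-D3(BJ)/def2-SVP in the gas phase, in electronic energy, above the complex of the two partners. The same starting point, with the free energy we reached last, gives a barrier of 21.3 kcal/mol at ωB97M-V/def2-TZVP//B3LYP-D3(BJ)/def2-SVP in the gas phase, in free energy (low modes after Grimme, 1 M), above the complex of the two partners.

Where does the step lead?

The path ends with a -38.5 kcal/mol reaction energy at ωB97M-V/def2-TZVP//B3LYP-D3(BJ)/def2-SVP in the gas phase, in electronic energy, between the minima at the two ends of the path. We also note a -34.0 kcal/mol reaction energy at B3LYP-D3(BJ)/def2-SVP in the gas phase, in electronic energy, between the minima at the two ends of the path. The calculation adds a -40.7 kcal/mol reaction energy at ωB97M-V/def2-TZVP//B3LYP-D3(BJ)/def2-SVP in the gas phase, in electronic energy, between the separate, relaxed molecules of the two sides. The blind forecast of -33.0 kcal/mol for the reaction energy in electronic energy between the separate, relaxed molecules of the two sides at ωB97M-V/def2-TZVP//B3LYP-D3(BJ)/def2-SVP in the gas phase was 7.7 kcal/mol too high.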